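`FC(F)(F)[C:1]1=[C:2](Cl)[CH2:6][C:3](=[O:5])[CH2:8]1`

What sits on the reacting atoms of this ketone? Read it off the drawing with me: C3 carries the carbonyl oxygen O5, C1 carries a trifluoromethyl group, C2 carries a chlorine, and C6 and C8 are methylene carbons, each bonded to C3: `FC(F)(F)[C:1]1=[C:2](Cl)[CH2:6][C:3](=[O:5])[CH2:8]1>>[O+:5]#[C-:3].FC(F)(F)[C:1]([C:2](Cl)=[CH2:6])=[CH2:8]`.

As drawn, from left to right, this step is a cheletropic loss of carbon monoxide from a cyclic ketone to a diene.

The reactant `[O:5]=[C:3]1[CH2:6][C:2](Cl)=[C:1](C(F)(F)F)[CH2:8]1` is a five-membered ring with one carbon-carbon double bond. Where is that double bond? It joins C1 and C2, with C6 bonded to C2 and C8 bonded to C1. And the right-hand side? You find two molecules there: carbon monoxide `[C-:3]#[O+:5]`, which holds C3 and O5, and the diene `[CH2:6]=[C:2](Cl)[C:1](=[CH2:8])C(F)(F)F`, an open chain running C8, C1, C2, C6 with a methylene carbon at each end. What is gone? C6-C3 breaks and C8-C3 breaks, the two bonds that held C3 in the ring. What is new? Between atoms that were apart, no bond forms. C6-C2 rises to a double bond and C1-C8 rises to a double bond, while C2-C1 drops to a single bond. C3-O5, drawn double in the ketone, is drawn triple in carbon monoxide.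

Each reaction energy is taken between the separate, relaxed molecules of the two sides; both levels are run on one set of geometries, from B3LYP-D3(BJ)/def2-SVP; electronic energies in the gas phase are used throughout. This step's reaction energy is 22.4 kcal/mol at M06-2X/def2-TZVP and 24.3 kcal/mol at ωB97M-V/def2-TZVP: the reaction energy shifts by +1.9 kcal/mol. Within the class, over 454 counted steps, shifts run from +1.0 kcal/mol to +2.6 kcal/mol in eight cases of ten, with a median of +1.8 kcal/mol; among those counted, this step lies inside that span. With a further step of this class in hand, the reaction energy at ωB97M-V/def2-TZVP is estimated as the one at M06-2X/def2-TZVP plus 1.8 kcal/mol, give or take 0.8 kcal/mol, that span's farthest reach from its median; what the margin covers is the shift's spread among the counted steps, not the error of either level. On this step: 22.4 kcal/mol plus 1.8 kcal/mol gives 24.2 kcal/mol; the calculation at ωB97M-V/def2-TZVP has 24.3 kcal/mol, a gap of 0.1 kcal/mol, inside the margin.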